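Question: in `CC(=O)c1ccc([Se@@:7](=[O:4])[C@@H:6](C)[CH3:8])cc1>>CC(=O)c1ccc([Se:7][OH:4])cc1.C[CH:6]=[CH2:8]`, what becomes of H8-O4, H8-C8 and C6-Se7, and which molecules stand on each side?

As drawn, from left to right, this step is a selenoxide syn elimination.

Answer: H8-O4 is the one new bond of the three, and H8-C8 and C6-Se7 are the two that break. H8 passes from C8 to O4. The left side is a single molecule, a selenoxide. Its Se7 has three partners: O4, drawn with a double bond; C6 of an isopropyl group; and an aryl ring with an acetyl group para to the selenium. Se7 also carries a stereo mark in this drawing. C6 bears one hydrogen, a methyl group and C8, and C8 is the other methyl group of the isopropyl unit, with H8 among its three hydrogens. The right side holds two molecules. The first is `CC(=O)c1ccc([Se:7][OH:4])cc1`, a selenenic acid, whose selenium has two partners, the aryl ring and O4, and carries no stereo mark. Its O4 is singly bonded to the selenium and bears the former H8. The second is propene, `[CH2:8]=[CH:6]C`. C8-C6 rises to a double bond, C8 is left with two hydrogens, and C6 bears one hydrogen and the methyl group.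

Only the level of the energy changes: the geometries are those of B3LYP-D3(BJ)/def2-SVP; electronic energies in the gas phase are used throughout; reaction energies are differences between the separate, relaxed molecules of the two sides.

This step's reaction energy reads 2.9 kcal/mol at M06-2X/def2-TZVP and 4.1 kcal/mol at ωB97M-V/def2-TZVP: the reaction energy shifts by +1.2 kcal/mol.

In this class, with 99 steps counted, the shift has its median at +1.0 kcal/mol; +0.6 kcal/mol to +1.4 kcal/mol holds eight of ten; among those counted, this step lies inside that span.

For a further step in this class, the reaction energy at ωB97M-V/def2-TZVP is estimated as the one at M06-2X/def2-TZVP plus 1.0 kcal/mol, with a margin of 0.4 kcal/mol, that span's farthest reach from its median; that margin is on the change of level alone.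

Worked on this step, 2.9 kcal/mol plus 1.0 kcal/mol makes 3.9 kcal/mol, where ωB97M-V/def2-TZVP gives 4.1 kcal/mol; the difference, 0.2 kcal/mol, is inside the margin.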